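Here is the step as drawn: `N#Cc1ccc(/[N:5]=[CH:2]/[C:7](C(F)(F)F)=[N+:9]=[N-:8])cc1>>N#Cc1ccc(-[n:5]2[cH:2][c:7](C(F)(F)F)[n:9][n:8]2)cc1`. Take the groups first. N5, the imine nitrogen, carries a benzene ring, and that ring has a cyano group at the position opposite N5. C2 is the carbon double-bonded to N5, and it holds one hydrogen. Its neighbour C7 carries the trifluoromethyl group and also the diazo unit: C7 is double-bonded to N9, and N9 is double-bonded to N8, with a positive formal charge on N9 and a negative one on N8. Read along the backbone and the atoms run N5, C2, C7, N9, N8, with the nitrogens N5 and N8 at the open ends.

The step drawn here, read from left to right, is a ring closure of an alpha-diazoimine to a 1,2,3-triazole.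

The drawn product has a five-membered ring, with the benzene ring on N5 and the trifluoromethyl group on C7. The new bond is N5-N8, and it closes the ring. In the drawing, C2-C7 rises to a double bond, and N5-C2 and C7-N9 each drop to a single bond. The benzene ring, the cyano group and the trifluoromethyl group stay as they are.

For a chemist weighing up this closure, the open points are plain. How high is the barrier to forming N5-N8? How much does that number depend on the level of theory behind it? And what reaction energy comes with the step?

The saddle point and the minima on both sides were optimised at B3LYP-D3(BJ)/def2-SVP in gas phase. Those structures stay as they are from here on, and each other level is a single-point energy on them. As for the numbers, unless something else is named, barriers are counted from the minimum at the reactant end of the path and given in electronic energy, in the gas phase, at B3LYP-D3(BJ)/def2-SVP.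

I want the differences between levels in view before the barriers themselves. The basis set is a plain place to begin, with the functional kept. With B3LYP-D3(BJ)/def2-SVP as the reference, B3LYP-D3(BJ)/def2-TZVP//B3LYP-D3(BJ)/def2-SVP gives a barrier, counted from the minimum at the reactant end of the path, that is 1.2 kcal/mol higher, in electronic energy in the gas phase. In the next case both the functional and the basis set differ from the reference. With B3LYP-D3(BJ)/def2-SVP as the reference, M06-2X/6-311+G(d,p)//B3LYP-D3(BJ)/def2-SVP gives a barrier, counted from the minimum at the reactant end of the path, that is 4.1 kcal/mol higher, in electronic energy in the gas phase. The last case keeps that basis set and brings another functional. With B3LYP-D3(BJ)/def2-SVP as the reference, ωB97X-D/6-311+G(d,p)//B3LYP-D3(BJ)/def2-SVP gives a barrier, counted from the minimum at the reactant end of the path, that is 2.4 kcal/mol higher, in electronic energy in the gas phase.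

Now the barriers themselves, taken in the same order. For the reference the calculation has a barrier of 6.3 kcal/mol in electronic energy above the minimum at the reactant end of the path at B3LYP-D3(BJ)/def2-SVP in the gas phase. Changing the basis set gives a barrier of 7.5 kcal/mol in electronic energy above the minimum at the reactant end of the path at B3LYP-D3(BJ)/def2-TZVP//B3LYP-D3(BJ)/def2-SVP in the gas phase. The next level in line gives a barrier of 10.4 kcal/mol in electronic energy above the minimum at the reactant end of the path at M06-2X/6-311+G(d,p)//B3LYP-D3(BJ)/def2-SVP in the gas phase. The last of the four gives a barrier of 8.7 kcal/mol in electronic energy above the minimum at the reactant end of the path at ωB97X-D/6-311+G(d,p)//B3LYP-D3(BJ)/def2-SVP in the gas phase.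

The same four levels also put a number on the whole step, from one end of the path to the other. The reference comes with a -18.0 kcal/mol reaction energy in electronic energy between the minima at the two ends of the path at B3LYP-D3(BJ)/def2-SVP in the gas phase. Next stands a -15.7 kcal/mol reaction energy in electronic energy between the minima at the two ends of the path at B3LYP-D3(BJ)/def2-TZVP//B3LYP-D3(BJ)/def2-SVP in the gas phase. Then comes a -20.4 kcal/mol reaction energy in electronic energy between the minima at the two ends of the path at M06-2X/6-311+G(d,p)//B3LYP-D3(BJ)/def2-SVP in the gas phase. The set closes with a -21.6 kcal/mol reaction energy in electronic energy between the minima at the two ends of the path at ωB97X-D/6-311+G(d,p)//B3LYP-D3(BJ)/def2-SVP in the gas phase.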